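The diene `CS(=O)(=O)[C:7]([CH:5]=[CH2:3])=[CH2:8]` carries a methylsulfonyl group on C7, and its partner `COCC[CH:6]=[O:9]` is an aldehyde with a methoxy-bearing chain on C6. The bromo member differs in that one group: `Br[C:7]([CH:5]=[CH2:3])=[CH2:8]` has a bromine on C7 and meets the same aldehyde. Drawn whole, the methylsulfonyl reaction is `CS(=O)(=O)[C:7]([CH:5]=[CH2:3])=[CH2:8].COCC[CH:6]=[O:9]>>COCC[C@@H:6]1[CH2:3][CH:5]=[C:7](S(C)(=O)=O)[CH2:8][O:9]1`. C7 forms no new bond of its own, but it stands next to C8, which bonds to the carbonyl oxygen O9. At the other end of the diene, C3 bonds to the carbonyl carbon C6, and a ring of six atoms closes. In the drawn product, C5-C7 rises to a double bond, while C3-C5, C7-C8 and C6-O9 each drop to a single bond.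

The forecaster reasoned that the comparison would rest on how the group at C7 would polarize the diene. It expected a methylsulfonyl group there to accept the negative charge building at C7 during the approach of O9 to C8. That acceptance should stabilize the transition state in the manner of a conjugate addition. A bromine on C7 was thought to be only a weak acceptor. The forecaster reasoned that the bromo diene would react as a nearly unactivated diene, and that its barrier would stay high. The forecaster therefore expected the methylsulfonyl member to have the lower barrier, and it guessed a definite size for the gap.

Throughout, unless the sentence names something else, read every energy as electronic energy at ωB97M-V/def2-TZVP on geometries from B3LYP-D3(BJ)/def2-SVP in the gas phase and every barrier as measured from the separated molecules. The blind forecast that the methylsulfonyl member would have the lower barrier holds: the barrier in electronic energy above the separated molecules at ωB97M-V/def2-TZVP//B3LYP-D3(BJ)/def2-SVP in the gas phase for the bromo member, 25.9 kcal/mol, is higher than that for the methylsulfonyl member, 20.3 kcal/mol. On the size of the gap, the blind forecast of 3.0 kcal/mol for the gap by which the methylsulfonyl member would lie below the other, both barriers taken in electronic energy above the separated molecules at ωB97M-V/def2-TZVP//B3LYP-D3(BJ)/def2-SVP in the gas phase, came out 2.6 kcal/mol too small. For the exchange of bromine for the methylsulfonyl group on C7, the barrier in electronic energy above the separated molecules at ωB97M-V/def2-TZVP//B3LYP-D3(BJ)/def2-SVP in the gas phase of the methylsulfonyl member lies 5.6 kcal/mol below that of the bromo member.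

Each member's transition state is exo, and its reacting atoms form a ring of six atoms. C8-O9 stands next to the changed carbon, and C3-C6 stands at the opposite end of the diene. By bond order is meant the Wiberg bond order in the IAO basis, at B3LYP-D3(BJ)/def2-SVP. Set side by side, the two members are about the same in the mean share of their change in bond order that the two forming bonds have made, the share of its change in bond order that C3-C6 has made, the share of its change in bond order that C8-O9 has made and the synchronicity, all at the transition state. As to the place of the saddle point on the path, the transition state is central in both members. At the end of the step, the reaction energy in electronic energy between the separate, relaxed molecules of the two sides at ωB97M-V/def2-TZVP//B3LYP-D3(BJ)/def2-SVP in the gas phase for the methylsulfonyl member, -31.5 kcal/mol, is lower than that for the bromo member, -29.5 kcal/mol. For the level of the geometries, the barrier in electronic energy above the separated molecules at B3LYP-D3(BJ)/def2-SVP in the gas phase for the bromo member, 18.7 kcal/mol, is higher than that for the methylsulfonyl member, 13.5 kcal/mol.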